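`Clc1ccccc1[N:6]=[N+:3]=[N-:1].c1cc([C:8]#[CH:7])co1`

Start at the reactant end of the path, where each partner still carries all its drawn bonds and no bond joins the two. One partner is an azide on a benzene ring with a chlorine on the neighbouring ring carbon. N6 is the nitrogen on that ring, N3 stands in the middle of the chain with a formal plus charge, and N1 is the tip with a formal minus charge. The other partner is a terminal alkyne on a furan ring. C8 is the alkyne carbon on that ring, and C7 is the alkyne carbon that carries the hydrogen. Drawn in full, the step is `Clc1ccccc1[N:6]=[N+:3]=[N-:1].c1cc([C:8]#[CH:7])co1>>Clc1ccccc1-[n:6]1[n:3][n:1][cH:7][c:8]1-c1ccoc1`.

The step drawn here, read from left to right, is a 1,3-dipolar cycloaddition of an azide to an alkyne.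

The drawn product holds a new five-membered ring of three nitrogens and two carbons, with no formal charges left on the nitrogens. Two bonds form: N6-C8 and N1-C7. In the drawing, N6 keeps the chlorophenyl group and C8 keeps the furan ring, and these two atoms become neighbours. C7 keeps its hydrogen and is bonded to N1.

Three things are open: where the atoms stand, what the crossing costs, and where along the way the top of the climb lies. For the energies, unless something else is named, an energy here is an electronic energy at B3LYP-D3(BJ)/def2-SVP in the gas phase and a barrier is counted from the complex of the two partners. Likewise, the bond orders are of Wiberg's kind, in the IAO basis.

How far apart do N6 and C8 stand, and N1 and C7, at the opening of the stretch in which the bonds change? The point at 1% of the stretch of the path in which the bonds change has an electronic energy at B3LYP-D3(BJ)/def2-SVP in the gas phase of 13.5 kcal/mol above the complex of the two partners, with 2.54 Å for N6-C8 (bond order 0.06), 2.43 Å for N1-C7 (0.08).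

How high is the climb on the way from the two partners to the new ring? The climb comes out as a 20.5 kcal/mol barrier in electronic energy above the complex of the two partners at B3LYP-D3(BJ)/def2-SVP in the gas phase. Beside it stands a 24.4 kcal/mol barrier in electronic energy above the complex of the two partners at ωB97M-V/def2-TZVP//B3LYP-D3(BJ)/def2-SVP in the gas phase.

Where does the transition state lie? Early or late is judged here by the bond orders: on average the two forming bonds have come 22% of their way at the transition state (early under 40%, late over 60%), which makes it early; the place on the way, in per cent of the stretch, is a second measure. As for that second measure, 28% of the stretch of the path in which the bonds change lies before the transition state. The path has a single stage.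

How short are N6-C8 and N1-C7 near the close of the stretch? The point at 96% of the stretch of the path in which the bonds change has an electronic energy at B3LYP-D3(BJ)/def2-SVP in the gas phase of 43.5 kcal/mol below the complex of the two partners, with 1.48 Å for N6-C8 (bond order 1.10), 1.38 Å for N1-C7 (1.29). The path goes on beyond the point at 96% of that stretch: the energy there is still 18.9 kcal/mol above the minimum at the product end of the path. The step comes with a reaction energy of -62.4 kcal/mol in electronic energy between the minima at the two ends of the path at B3LYP-D3(BJ)/def2-SVP in the gas phase.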